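Which groups sit on the atoms that react? The step as drawn is `C[C:6](=[CH2:9])[CH-:7][N+:1](c1ccncc1)=[CH2:2]>>C[C:6]1=[CH:7][N:1](c2ccncc2)[CH2:2][CH2:9]1`. C2 is a methylene end, doubly bonded to N1, and N1 carries the pyridine ring and the formal positive charge. Next to N1 stands C7, a carbon with one hydrogen and the formal negative charge. C7 is joined to C6, which bears a methyl group, and C6 is doubly bonded to C9, the second methylene end. So both ends of the chain are methylene carbons, and the pyridine ring and the methyl group stand on inner atoms.

Which bonds have to change? C2-C9 is the new bond, and it closes the chain into a ring. In the same step N1-C2 drops to a single bond, C6-C9 drops to a single bond, and C7-C6 rises to a double bond. The product carries no formal charge and holds a five-membered ring beside the pyridine ring.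

The step drawn here, read from left to right, is a 1,5-electrocyclisation of a C-vinyl azomethine ylide.

How high is the saddle point on the way to that ring? A height needs a convention: here the level is ωB97M-V/def2-TZVP//B3LYP-D3(BJ)/def2-SVP in the gas phase, energies are told in electronic energy and a barrier is measured from the reactant at its lowest located minimum, save where something else is named. The calculation finds a barrier that comes to 7.7 kcal/mol above the reactant at its lowest located minimum, in electronic energy at ωB97M-V/def2-TZVP//B3LYP-D3(BJ)/def2-SVP in the gas phase.

Is that the one number this saddle point carries? With the saddle point and the minima on both sides kept as optimised at B3LYP-D3(BJ)/def2-SVP, the barrier in electronic energy above the reactant at its lowest located minimum in the gas phase comes to 7.4 kcal/mol at B3LYP-D3(BJ)/def2-SVP, 8.6 kcal/mol at M06-2X/def2-TZVP, 8.6 kcal/mol at ωB97X-D/def2-TZVP and 7.7 kcal/mol at ωB97M-V/def2-TZVP.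

How far do the values stand from the one belonging to the method that produced the geometries? Going from B3LYP-D3(BJ)/def2-SVP to M06-2X/def2-TZVP//B3LYP-D3(BJ)/def2-SVP, in electronic energy in the gas phase, raises the barrier, counted from the reactant at its lowest located minimum, by 1.2 kcal/mol. Alongside it, going from B3LYP-D3(BJ)/def2-SVP to ωB97X-D/def2-TZVP//B3LYP-D3(BJ)/def2-SVP, in electronic energy in the gas phase, raises the barrier, counted from the reactant at its lowest located minimum, by 1.2 kcal/mol.

What happens to the barrier once a continuum surrounds the molecule? For the first solvent, going from the gas phase to a conductor-like polarizable continuum model of acetonitrile at B3LYP-D3(BJ)/def2-SVP, in electronic energy, moves the barrier, counted from the reactant at its lowest located minimum, by 0.1 kcal/mol: the two values count as about the same. A second model of that solvent comes next: going from the gas phase to the SMD (solvation model based on density) continuum model of acetonitrile at B3LYP-D3(BJ)/def2-SVP, in electronic energy, moves the barrier, counted from the reactant at its lowest located minimum, by 0.6 kcal/mol: the two values count as about the same. For the other solvent, going from the gas phase to a conductor-like polarizable continuum model of toluene at B3LYP-D3(BJ)/def2-SVP, in electronic energy, moves the barrier, counted from the reactant at its lowest located minimum, by 0.1 kcal/mol: the two values count as about the same. Its second model comes last: going from the gas phase to the SMD (solvation model based on density) continuum model of toluene at B3LYP-D3(BJ)/def2-SVP, in electronic energy, moves the barrier, counted from the reactant at its lowest located minimum, by 0.4 kcal/mol: the two values count as about the same.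

Where does the step lead once the saddle point is passed? The step has a -53.8 kcal/mol reaction energy between the minima at the two ends of the path, in electronic energy at ωB97M-V/def2-TZVP//B3LYP-D3(BJ)/def2-SVP in the gas phase. The same step has a -49.7 kcal/mol reaction energy between the minima at the two ends of the path, in electronic energy at B3LYP-D3(BJ)/def2-SVP in the gas phase.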